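`C=C(c1ccc(C(F)(F)F)cc1)/[CH:2]=[CH:8]\[CH:3]=[CH:6]/[CH3:7]>>C=C(c1ccc(C(F)(F)F)cc1)[CH2:2]/[CH:8]=[CH:3]\[CH:6]=[CH2:7]`

`C=C(F)/[CH:2]=[CH:8]\[CH:3]=[CH:6]/[CH3:7]>>C=C(F)[CH2:2]/[CH:8]=[CH:3]\[CH:6]=[CH2:7]`

Each of the two reactions drawn here, read from left to right, is a [1,5]-sigmatropic hydrogen shift.

One change separates the two structures: the 4-(trifluoromethyl)phenyl member carries a benzene ring with a trifluoromethyl group para to its point of attachment, and the fluoro member carries a fluorine atom in that position. The rest of the drawing is shared. Each reactant is an open chain of seven carbons with three conjugated double bonds. Reading along the chain: a methylene end, the unlabelled carbon that bears the changed group, then C2, C8, C3, C6 and the methyl carbon C7, which bears H7.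

In both reactions H7-C7 breaks and H7-C2 forms. Between those two carbons, C8-C2 drops to a single bond, C3-C8 rises to a double bond, C6-C3 drops to a single bond and C7-C6 rises to a double bond.

The changed group is attached to the unlabelled carbon bonded to C2, so it sits next to an atom that gains a bond, and its own atoms belong to none of the bonds that form or break.

Each product is again a chain of seven carbons with three double bonds. C2 is now a saturated methylene, separating the double bond that bears the group from the other two, which are conjugated with each other and end in C7 as a new methylene end.

The numbers compared are barriers at B3LYP-D3(BJ)/def2-SVP in the gas phase; a gap is called only where it is larger than 1.0 kcal/mol; both kinds of energy are computed on one set of geometries, optimised at B3LYP-D3(BJ)/def2-SVP, with the harmonic frequencies from there; the zero of both barriers is the reactant at its lowest located minimum; a zero-point-corrected energy holds the electronic energy and the zero-point energy of the harmonic vibrations.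

In electronic energy one finds a barrier of 37.9 kcal/mol for the 4-(trifluoromethyl)phenyl member and of 40.0 kcal/mol for the fluoro member; the gap is 2.1 kcal/mol, and the lower barrier is the 4-(trifluoromethyl)phenyl member's.

In the zero-point-corrected energy the calculation gives 35.1 kcal/mol for the 4-(trifluoromethyl)phenyl member and 37.0 kcal/mol for the fluoro member: the 4-(trifluoromethyl)phenyl member has the lower barrier, by 1.9 kcal/mol.

The 4-(trifluoromethyl)phenyl member's barrier moves by -2.8 kcal/mol from electronic energy to the zero-point-corrected energy, the fluoro member's by -3.0 kcal/mol: the gap (the fluoro member's barrier less the 4-(trifluoromethyl)phenyl member's) goes from +2.1 kcal/mol to +1.9 kcal/mol and so moves by 0.2 kcal/mol.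

Taking the counted pairs of the class together, 146 pairs of 105 reactions, a single barrier moves by a median of 3.0 kcal/mol, the gap of a pair by a median of 0.1 kcal/mol, signs left aside; eight of ten gaps stay within 0.2 kcal/mol; the order that is called in electronic energy, in 58 pairs, stands in the zero-point-corrected energy in 56, is turned round in none and is too close to call in 2; the count takes in this pair too.

When a further pair of the class is taken up, carry the gap over from electronic energy to the zero-point-corrected energy unchanged and allow 0.2 kcal/mol, which covers eight cases of ten; a barrier by itself moves by 3.0 kcal/mol in the median, at least twice as far as a gap (0.1 kcal/mol); the 0.2 kcal/mol comes from the spread of the gaps' moves and says nothing of the error of the harmonic treatment.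

This pair's own move of the gap, 0.2 kcal/mol, lies within the 0.2 kcal/mol that covers eight cases of ten; the 4-(trifluoromethyl)phenyl member has the lower barrier in electronic energy and in the zero-point-corrected energy alike: the order holds.

How often such an estimate holds was counted on some computed cases of the class; for further cases it may hold less often.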